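In the step `O=C(C(F)(F)F)[C:4]1=[CH:8][CH2:7][O:9][C:3](=O)[CH2:2]1>>O=[C:3]=[O:9].O=C(C(F)(F)F)[C:4](=[CH2:2])[CH:8]=[CH2:7]`, which bonds change between which atoms, and where does its barrier stand among the steps of its class?

C2-C3 and C7-O9 have to be broken; what has to be made is double-bond character in C2-C4, C8-C7 and O9-C3, all between atoms already joined, while C4-C8 gives up its double bond. The step drawn here, read from left to right, is a retro-hetero-Diels-Alder loss of carbon dioxide from a 3,6-dihydro-2-pyranone to a diene.

The reactant `O=[C:3]1[CH2:2][C:4](C(=O)C(F)(F)F)=[CH:8][CH2:7][O:9]1` is a six-membered ring of five carbons and one oxygen. C3 is the carbonyl carbon of a cyclic ester, bonded to the ring oxygen O9, to an exocyclic carbonyl oxygen and to the methylene carbon C2. C2 links C3 to C4. C4 and C8 share the one carbon-carbon double bond of the ring. C8 bears one hydrogen and is bonded to C7, a methylene carbon that closes the ring through O9. The one substituent on the ring stands on C4: a ketone carbonyl whose carbon carries a trifluoromethyl group.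

On the product side the ring is open. Carbon dioxide `O=[C:3]=[O:9]` carries C3 and O9, with C3 now doubly bonded to both of its oxygens. The second product `[CH2:7]=[CH:8][C:4](=[CH2:2])C(=O)C(F)(F)F` is an open-chain diene, its double bonds C2-C4 and C8-C7 joined through the single bond C4-C8. C2 and C7 are its two methylene ends, C4 still bears the ketone group with its trifluoromethyl group, and C8 keeps its hydrogen.

On geometries from B3LYP-D3(BJ)/def2-SVP throughout: electronic energies in the gas phase, with barriers from the reactant at its lowest located minimum. -2.3 kcal/mol: by so much this step's barrier moves from B3LYP-D3(BJ)/def2-SVP, 45.4 kcal/mol, to B3LYP-D3(BJ)/def2-TZVP, 43.1 kcal/mol. For that change the class's median is -2.9 kcal/mol over 476 steps computed alike; eight of ten lie between -3.5 kcal/mol and -2.3 kcal/mol; this step lies at the upper edge of that span. For a next step of this class computed alike: add the class's median to the barrier at B3LYP-D3(BJ)/def2-SVP and allow for 0.6 kcal/mol: so near the sum came to the barrier at B3LYP-D3(BJ)/def2-TZVP in eight of ten or more of these steps. This step's own sum, 42.5 kcal/mol, misses its barrier at B3LYP-D3(BJ)/def2-TZVP by 0.6 kcal/mol: within the allowance.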